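`COC[C@@H:3]1[CH:5]=[C:4](OC)[C:2]1=O`

One position varies in this series: the group on C3. Five groups are tried there: methoxymethyl in `COC[C@@H]1C=C(OC)C1=O`, fluoro in `COC1=C[C@@H](F)C1=O`, acetyl(methyl)amino in `COC1=C[C@H](N(C)C(C)=O)C1=O`, phenoxy in `COC1=C[C@H](Oc2ccccc2)C1=O` and cyclopropyl in `COC1=C[C@@H](C2CC2)C1=O`. Each of these reactants is a four-membered carbon ring that carries a ketone and a methoxy group.

What happens to the ring in all five? The reacting atoms bear the same labels in every member, and the methoxymethyl member can stand as the example: `COC[C@@H:3]1[CH:5]=[C:4](OC)[C:2]1=O>>COC/[CH:3]=[CH:5]/[C:4](OC)=[C:2]=O`. C2 is the ketone carbon, C4 bears the methoxy group, C5 bears a hydrogen, and C3 bears a hydrogen and the group that varies. C2-C3 breaks, and the ring opens to a chain. C2-C4 rises to a double bond, C5-C3 rises to a double bond, and C4-C5 drops to a single bond. One bond breaks and none forms. The chain ends in a ketene, with C2 bonded to its oxygen and to C4, which keeps the methoxy group.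

What differs, and where does it sit? The group stands on C3, one end of the bond that breaks, and in the product C3 is a carbon of the new double bond to C5. The atom joined directly to C3 sorts the members. In the fluoro member it is fluorine, which carries nothing further. In the acetyl(methyl)amino member it is a nitrogen that bears a methyl and an acetyl group, and in the phenoxy member it is an oxygen that bears a benzene ring. In the methoxymethyl and cyclopropyl members it is carbon: a methylene that carries the methoxy oxygen, and a carbon of the cyclopropyl ring. That gives three members with a heteroatom on C3 and two with carbon.

How high is the climb to the ring opening for each group? Energies are given in electronic energy at ωB97M-V/def2-TZVP//B3LYP-D3(BJ)/def2-SVP in the gas phase, unless something else is named, and a barrier is counted from the reactant at its lowest located minimum. In the calculation, the barrier in electronic energy above the reactant at its lowest located minimum at ωB97M-V/def2-TZVP//B3LYP-D3(BJ)/def2-SVP in the gas phase for the methoxymethyl member, 33.1 kcal/mol, and that for the fluoro member, 32.3 kcal/mol, are about the same. A second pair stands side by side as well: the barrier in electronic energy above the reactant at its lowest located minimum at ωB97M-V/def2-TZVP//B3LYP-D3(BJ)/def2-SVP in the gas phase for the phenoxy member, 31.4 kcal/mol, and that for the cyclopropyl member, 32.1 kcal/mol, are about the same. The remaining member comes in here: the lowest barrier in electronic energy above the reactant at its lowest located minimum at ωB97M-V/def2-TZVP//B3LYP-D3(BJ)/def2-SVP in the gas phase in the series is 28.1 kcal/mol, for the acetyl(methyl)amino member. The series covers a range of 5.0 kcal/mol between the lowest and the highest value of the barrier in electronic energy above the reactant at its lowest located minimum at ωB97M-V/def2-TZVP//B3LYP-D3(BJ)/def2-SVP in the gas phase in the series.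

Which other quantity changes from member to member along with that climb? The energy between the two sides of the reaction is the one to try now. As computed, in rising order of the reaction energy in electronic energy between the separate, relaxed molecules of the two sides at ωB97M-V/def2-TZVP//B3LYP-D3(BJ)/def2-SVP in the gas phase: the acetyl(methyl)amino member, 8.8 kcal/mol; the cyclopropyl member, 11.5 kcal/mol; the methoxymethyl member, 13.2 kcal/mol, and the phenoxy member, 13.3 kcal/mol, about the same; the fluoro member, 14.7 kcal/mol.

The next questions concern the transition state itself, and they need two terms. By bond order is meant the Wiberg bond order in the IAO basis, by charge the IAO charge, at B3LYP-D3(BJ)/def2-SVP. Where does the transition state lie between ring and chain? The transition state is late in all five members.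

How far has C2-C3 come there, member by member? C2-C3 has made 62% of its change in bond order at the transition state of the methoxymethyl member; C2-C3 has made 64% of its change in bond order at the transition state of the fluoro member. C2-C3 has made 62% of its change in bond order at the transition state of the acetyl(methyl)amino member; C2-C3 has made 63% of its change in bond order at the transition state of the phenoxy member; C2-C3 has made 61% of its change in bond order at the transition state of the cyclopropyl member.

And the distance between the two atoms of that bond? The optimised structures show C2-C3 measuring 2.21 Å at the transition state of the methoxymethyl member, C2-C3 measuring 2.19 Å at the transition state of the fluoro member and C2-C3 measuring 2.19 Å at the transition state of the cyclopropyl member. The two remaining members have C2-C3 measuring 2.20 Å at the transition state of the phenoxy member and C2-C3 measuring 2.18 Å at the transition state of the acetyl(methyl)amino member.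

Now the charge on C3, the atom that bears the group. In the computed structures, in rising order of the charge on C3 at the transition state: the methoxymethyl member, -0.21 e; the cyclopropyl member, -0.17 e; the acetyl(methyl)amino member, -0.09 e; the phenoxy member, 0.01 e; the fluoro member, 0.10 e.

Does the charge on C3 at the transition state go along with the barrier?

Among the five members, in three of the five pairs that differ in both, the lower barrier in electronic energy above the reactant at its lowest located minimum at ωB97M-V/def2-TZVP//B3LYP-D3(BJ)/def2-SVP in the gas phase goes with the more positive charge on C3 at the transition state, in the other two with the more negative: the two do not go one way together.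

Now the charge on C2, the ketone carbon at the other end of the bond that breaks. The computed transition states show C2 with a charge of 0.31 e at the transition state of the methoxymethyl member, C2 with a charge of 0.30 e at the transition state of the fluoro member and C2 with a charge of 0.30 e at the transition state of the cyclopropyl member. The two remaining members carry C2 with a charge of 0.28 e at the transition state of the phenoxy member and C2 with a charge of 0.27 e at the transition state of the acetyl(methyl)amino member.

Does the charge on C2 at the transition state go along with the barrier?

Among the five members, in every pair that differs in both, the lower barrier in electronic energy above the reactant at its lowest located minimum at ωB97M-V/def2-TZVP//B3LYP-D3(BJ)/def2-SVP in the gas phase goes with the less positive charge on C2 at the transition state; in one further pair the barrier differs though that charge does not.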